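`C[C:7]1(C)[N:3]=[N:1][N:4]=[C:9]1N`

Five atoms carry every change in this step: C7, N3, N1, N4 and C9, and at the saddle point these reacting atoms form a ring of five. The reactant `C[C:7]1(C)[N:3]=[N:1][N:4]=[C:9]1N` is drawn with a quaternary carbon C7 that bears two methyl groups and is joined to N3 on one side and to C9 on the other. C9 bears the amino group and is doubly bonded to N4. The product `C[C:7](C)=[C:9](N)[N:4]=[N+:1]=[N-:3]` is an open chain that ends in an azide group.

What has to happen between the two drawings? C7-N3 breaks, and that is the one bond that is lost. C7-C9 rises to a double bond. C9-N4 drops to a single bond, and N4-N1 rises to a double bond. The three nitrogen atoms stay linked in the order N4, N1, N3, and in the product N1 carries the formal positive charge and N3 the negative one.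

So much can be read from the structures. How high is the saddle point above the closed reactant? And how far does that figure depend on the level at which the energy is evaluated? A barrier means nothing until its convention is fixed: what follows is electronic energy at B3LYP-D3(BJ)/def2-SVP in the gas phase wherever nothing else is named, with each barrier counted from the minimum at the reactant end of the path.

On that convention the opening of C7-N3 has a barrier of 40.0 kcal/mol in electronic energy above the minimum at the reactant end of the path at B3LYP-D3(BJ)/def2-SVP in the gas phase. What do the other levels give for the same stationary points? One single-point evaluation yields a barrier of 49.1 kcal/mol in electronic energy above the minimum at the reactant end of the path at M06-2X/def2-TZVP//B3LYP-D3(BJ)/def2-SVP in the gas phase. The next one yields a barrier of 50.5 kcal/mol in electronic energy above the minimum at the reactant end of the path at ωB97M-V/def2-TZVP//B3LYP-D3(BJ)/def2-SVP in the gas phase.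

What does the open azide cost against the closed reactant? The geometry's own level has a reaction energy of 13.5 kcal/mol in electronic energy between the minima at the two ends of the path at B3LYP-D3(BJ)/def2-SVP in the gas phase. Then comes a reaction energy of 17.6 kcal/mol in electronic energy between the minima at the two ends of the path at M06-2X/def2-TZVP//B3LYP-D3(BJ)/def2-SVP in the gas phase. Beside it stands a reaction energy of 22.3 kcal/mol in electronic energy between the minima at the two ends of the path at ωB97M-V/def2-TZVP//B3LYP-D3(BJ)/def2-SVP in the gas phase.

By what amount does each barrier differ from the one at the geometry's own level? For the saddle point of this step, going from B3LYP-D3(BJ)/def2-SVP to M06-2X/def2-TZVP//B3LYP-D3(BJ)/def2-SVP, in electronic energy in the gas phase, raises the barrier, counted from the minimum at the reactant end of the path, by 9.1 kcal/mol. In the same way, going from B3LYP-D3(BJ)/def2-SVP to ωB97M-V/def2-TZVP//B3LYP-D3(BJ)/def2-SVP, in electronic energy in the gas phase, raises the barrier, counted from the minimum at the reactant end of the path, by 10.5 kcal/mol.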